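I start with what is drawn: `[CH:1]#[N+:9][O-:6].C1C[C:2](=[O:5])C1>>C1C[C:2]2(C1)[O:6][N:9]=[CH:1][O:5]2`. On the left stand `[CH:1]#[N+:9][O-:6]` and the four-membered ring ketone `[O:5]=[C:2]1CCC1`. C1 carries a hydrogen and is triply bonded to N9. N9 carries a formal plus charge and is bonded to O6, which carries a formal minus charge. C2 is the carbonyl carbon, double-bonded to O5. I read the product `[CH:1]1=[N:9][O:6][C:2]2(CCC2)[O:5]1` next. Two bonds form: C1-O5 and O6-C2. A new five-membered ring closes through C1, N9, O6, C2 and O5. In the drawn product, C1 and N9 are joined by a double bond, and O5 and C2 by a single bond. C2 ends up in both rings, the old one and the new one.

Now the one change. The second reaction starts from `[O-:6][N+:9]#[C:1]Br`, with bromine on C1 in place of the hydrogen. The ketone partner is untouched. The new group therefore stands directly on an atom that gains a bond, and I note that O6 sits two bonds away from C1 along the chain through N9.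

I have three questions. What does this swap do to the barrier? Does it touch C1-O5 alone, or O6-C2 as well? Where does each step end?

I need energies now. Energies are given in electronic energy at ωB97M-V/def2-TZVP//B3LYP-D3(BJ)/def2-SVP in the gas phase, unless something else is named, and a barrier is counted from the separated molecules. Now the swap itself: from the hydrogen member to the bromo member the barrier in electronic energy above the separated molecules at ωB97M-V/def2-TZVP//B3LYP-D3(BJ)/def2-SVP in the gas phase goes down by 4.0 kcal/mol, from 16.4 kcal/mol to 12.4 kcal/mol.

Next I go to the two transition states and take the bonds one at a time. By bond order is meant the Wiberg bond order in the IAO basis, by charge the IAO charge, at B3LYP-D3(BJ)/def2-SVP. I begin with C1-O5. The new group stands on C1, and that is the atom I care about here. C1-O5 at the transition state of the bromo member, 1.95 Å, is longer than that bond at the transition state of the hydrogen member, 1.91 Å. Now the other new bond, at the far end of the chain: the optimised structures have O6-C2 measuring 2.19 Å at the transition state of the hydrogen member and O6-C2 measuring 2.16 Å at the transition state of the bromo member.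

I set the two bonds against each other inside each member. C1-O5 at the transition state of the hydrogen member, 1.91 Å, is shorter than O6-C2, 2.19 Å. For the other member, O6-C2 at the transition state of the bromo member, 2.16 Å, is longer than C1-O5, 1.95 Å. How far has each bond come? C1-O5 and O6-C2 are about equally far along at the transition state of the hydrogen member, and at the transition state of the bromo member, C1-O5 and O6-C2 are about equally far along. Where on the path do these saddle points lie? The transition state is early in both members.

What about the charges on the four atoms that make the new bonds? The two members are about the same in the charge on C1, the charge on O6, the charge on O5 and the charge on C2, all at the transition state.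

On to the end of the path, the closed ring. The reaction energy in electronic energy between the separate, relaxed molecules of the two sides at ωB97M-V/def2-TZVP//B3LYP-D3(BJ)/def2-SVP in the gas phase for the bromo member, -43.3 kcal/mol, is lower than that for the hydrogen member, -37.4 kcal/mol.

Last comes the geometry's own level: the barrier in electronic energy above the separated molecules at B3LYP-D3(BJ)/def2-SVP in the gas phase for the hydrogen member, 14.4 kcal/mol, is higher than that for the bromo member, 10.6 kcal/mol.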